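`CC[C:9](=[O:2])[SiH:7](C)C`

The carbonyl carbon C9 carries an ethyl group and a double bond to O2; its third neighbour is the silicon atom Si7, which bears one hydrogen and two methyl groups. The reaction as drawn is `CC[C:9](=[O:2])[SiH:7](C)C>>CC[C:9][O:2][SiH:7](C)C`. The step drawn here, read from left to right, is a 1,2-shift of silicon from carbon to oxygen in an acylsilane. In the reactant, Si7 and O2 are both bonded to C9, and the two have no bond to each other. Both molecules are drawn with no formal charge on any atom. Between the two structures, Si7-C9 breaks, Si7-O2 forms, and C9-O2 drops to a single bond. In the product, O2 links C9 to Si7, and C9 bears two bonds, one to the ethyl group and one to O2, which makes it a carbene carbon. Gas phase, electronic energies, barriers from the reactant at its lowest located minimum; the geometries come from B3LYP-D3(BJ)/def2-SVP. The barrier of this step: 31.1 kcal/mol at M06-2X/def2-TZVP; 30.8 kcal/mol at ωB97M-V/def2-TZVP; the move, -0.3 kcal/mol. The class's own record, 87 steps computed alike: a median move of -0.2 kcal/mol, eight of ten from -0.4 kcal/mol to 0.0 kcal/mol: this step lies inside that span. The class's median move is small, -0.2 kcal/mol, so it is the allowance that counts; what carries over to a next step computed alike is the barrier at M06-2X/def2-TZVP plus the class's median, with an allowance of 0.2 kcal/mol, as an estimate of the barrier at ωB97M-V/def2-TZVP: it held in eight of ten or more of these steps. Taken as it is, this step's barrier at M06-2X/def2-TZVP misses the one at ωB97M-V/def2-TZVP by 0.3 kcal/mol; with the median added the sum reads 30.9 kcal/mol and misses by 0.1 kcal/mol: within the allowance. This step is not among the 87 steps counted.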